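Two bonds have to be made in `C1CC1[C:3]([CH:8]=[CH2:9])=[CH2:1].CC(=O)OC[CH:7]=[O:4]>>CC(=O)OC[C@H:7]1[CH2:9][CH:8]=[C:3](C2CC2)[CH2:1][O:4]1`: C9-C7 forms and C1-O4 forms. No bond breaks outright in the drawing. Instead, C7-O4 drops to a single bond, C3-C1 drops to a single bond, C9-C8 drops to a single bond, and C8-C3 rises to a double bond. As drawn, from left to right, this step is a hetero-Diels-Alder reaction of a diene with a heterodienophile. Let us walk round the product on the board: O4, C7, C9, C8, C3, C1, then back to O4, a ring of six atoms as drawn. C7 carries the acetoxymethyl group, and C3 carries the cyclopropyl group.

Our saddle point and the minima on both sides come from an optimisation at B3LYP-D3(BJ)/def2-SVP. At that saddle point the reacting atoms form a ring of six atoms, and the shape is endo. Every other level we bring in is a single point on those same structures. So what do we write on the board beside this one saddle point? How high is the barrier at each level, what does the reaction energy come to, and how far does each level stand from the geometry's own?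

Let us fix the convention: unless something else is named, barriers are counted from the separated molecules and given in electronic energy, in the gas phase, at B3LYP-D3(BJ)/def2-SVP. The optimised structures themselves give a barrier that comes to 15.8 kcal/mol in electronic energy above the separated molecules at B3LYP-D3(BJ)/def2-SVP in the gas phase. Our first single point gives a barrier that comes to 23.1 kcal/mol in electronic energy above the separated molecules at M06-2X/def2-TZVP//B3LYP-D3(BJ)/def2-SVP in the gas phase. The second brings a barrier that comes to 17.7 kcal/mol in electronic energy above the separated molecules at PBE0-D3(BJ)/def2-TZVP//B3LYP-D3(BJ)/def2-SVP in the gas phase. The third brings a barrier that comes to 19.6 kcal/mol in electronic energy above the separated molecules at ωB97X-D/def2-SVP//B3LYP-D3(BJ)/def2-SVP in the gas phase.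

Now we turn to the far end of the path, with the product set against the two starting molecules. Our list opens with a reaction energy that comes to -30.2 kcal/mol in electronic energy between the separate, relaxed molecules of the two sides at B3LYP-D3(BJ)/def2-SVP in the gas phase. The first single point gives a reaction energy that comes to -29.2 kcal/mol in electronic energy between the separate, relaxed molecules of the two sides at M06-2X/def2-TZVP//B3LYP-D3(BJ)/def2-SVP in the gas phase. The second gives a reaction energy that comes to -32.4 kcal/mol in electronic energy between the separate, relaxed molecules of the two sides at PBE0-D3(BJ)/def2-TZVP//B3LYP-D3(BJ)/def2-SVP in the gas phase. The third gives a reaction energy that comes to -35.5 kcal/mol in electronic energy between the separate, relaxed molecules of the two sides at ωB97X-D/def2-SVP//B3LYP-D3(BJ)/def2-SVP in the gas phase.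

Back to the barrier, then, and we write each shift against the geometry's own level, keeping the same order on the board. We begin with the first single point: in electronic energy in the gas phase, the change from B3LYP-D3(BJ)/def2-SVP to M06-2X/def2-TZVP//B3LYP-D3(BJ)/def2-SVP raises the barrier, counted from the separated molecules, by 7.3 kcal/mol. For the second, in electronic energy in the gas phase, the change from B3LYP-D3(BJ)/def2-SVP to PBE0-D3(BJ)/def2-TZVP//B3LYP-D3(BJ)/def2-SVP raises the barrier, counted from the separated molecules, by 1.9 kcal/mol. For the third, in electronic energy in the gas phase, the change from B3LYP-D3(BJ)/def2-SVP to ωB97X-D/def2-SVP//B3LYP-D3(BJ)/def2-SVP raises the barrier, counted from the separated molecules, by 3.8 kcal/mol.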